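In `CO[C:5](=[CH2:8])[O:4][CH2:6][C:2](C(=O)N(C)C)=[CH2:3]` C5 carries a methoxy group, O4 and the methylene end C8. O4 is bonded to C6, and C6 to C2, which bears the dimethylcarbamoyl group and the methylene end C3. The second member, `CO[C:5](=[CH2:8])[O:4][CH2:6][C:2](c1ccccc1F)=[CH2:3]`, has a 2-fluorophenyl group on C2 and is otherwise identical. The step as drawn is `CO[C:5](=[CH2:8])[O:4][CH2:6][C:2](C(=O)N(C)C)=[CH2:3]>>CO[C:5]([CH2:8][CH2:3][C:2](C(=O)N(C)C)=[CH2:6])=[O:4]`. C8-C3 forms and O4-C6 breaks in the same step, and the reacting atoms make up a ring of six atoms with a boat shape at the transition state. In the drawing, C5-O4 rises to a double bond and C8-C5 drops to a single bond; C6-C2 rises to a double bond and C2-C3 drops to a single bond. The varied group sits on C2, which belongs to neither C8-C3 nor O4-C6 and is bonded to both C3 and C6.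

The forecaster reasoned that the allyl fragment losing its oxygen would develop partial positive charge at the transition state. It reasoned that the 2-fluorophenyl ring should stabilise this charge as a net donor (probably a mistake, since such a charge lies mainly on the allyl ends and cannot spread by resonance into a ring on the middle carbon), whereas the dimethylcarbamoyl group should withdraw electron density from C2. The forecaster expected the 2-fluorophenyl member to have the lower barrier, and it guessed a figure for the gap. Energies are given in electronic energy at ωB97M-V/def2-TZVP//B3LYP-D3(BJ)/def2-SVP in the gas phase and a barrier is counted from the reactant at its lowest located minimum, unless something else is named. As for the order of the two barriers, the blind forecast that the 2-fluorophenyl member would have the lower barrier does not hold: the barrier in electronic energy above the reactant at its lowest located minimum at ωB97M-V/def2-TZVP//B3LYP-D3(BJ)/def2-SVP in the gas phase for the 2-fluorophenyl member, 26.7 kcal/mol, is higher than that for the dimethylcarbamoyl member, 24.3 kcal/mol. The blind forecast of 2.0 kcal/mol for the gap by which the 2-fluorophenyl member would lie below the other, both barriers taken in electronic energy above the reactant at its lowest located minimum at ωB97M-V/def2-TZVP//B3LYP-D3(BJ)/def2-SVP in the gas phase, came out 4.4 kcal/mol too large. In the calculation, the barrier in electronic energy above the reactant at its lowest located minimum at ωB97M-V/def2-TZVP//B3LYP-D3(BJ)/def2-SVP in the gas phase of the 2-fluorophenyl member lies 2.4 kcal/mol above that of the dimethylcarbamoyl member.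

The transition state of each member comes next, one bond at a time. C8-C3 ends on C3, which is bonded to the carbon bearing the varied group. In the optimised structures, C8-C3 at the transition state of the dimethylcarbamoyl member, 2.25 Å, is shorter than that bond at the transition state of the 2-fluorophenyl member, 2.46 Å. Bond orders are Wiberg bond orders in the IAO basis, at B3LYP-D3(BJ)/def2-SVP. On that scale, the share of its change in bond order that C8-C3 has made at the transition state of the dimethylcarbamoyl member, 37%, is larger than that at the transition state of the 2-fluorophenyl member, 28%. O4-C6 ends on C6, the other carbon bonded to C2. Here the computed geometries have it that O4-C6 at the transition state of the 2-fluorophenyl member, 1.84 Å, is longer than that bond at the transition state of the dimethylcarbamoyl member, 1.69 Å. In bond order, the share of its change in bond order that O4-C6 has made at the transition state of the 2-fluorophenyl member, 47%, is larger than that at the transition state of the dimethylcarbamoyl member, 35%. Within each member the two bonds compare as follows: C8-C3 and O4-C6 are about equally far along at the transition state of the dimethylcarbamoyl member, and at the transition state of the 2-fluorophenyl member, O4-C6 is further along than C8-C3. On the position along the path, the transition state is early in both members. For the step as a whole, the reaction energy in electronic energy between the reactant and the product, each at its lowest located minimum at ωB97M-V/def2-TZVP//B3LYP-D3(BJ)/def2-SVP in the gas phase for the 2-fluorophenyl member, -36.1 kcal/mol, is higher than that for the dimethylcarbamoyl member, -39.1 kcal/mol.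

Does the C8-C3 distance at the transition state go along with the barrier here?

In this pair the lower barrier in electronic energy above the reactant at its lowest located minimum at ωB97M-V/def2-TZVP//B3LYP-D3(BJ)/def2-SVP in the gas phase goes with the shorter C8-C3 distance at the transition state.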